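`FC(F)[C:2](C(F)F)=[O+:3][O-:1].COC(=O)CC[OH:6]`

Two difluoromethyl groups sit on C2 in the step on our board, `FC(F)[C:2](C(F)F)=[O+:3][O-:1].COC(=O)CC[OH:6]>>COC(=O)CC[O:6][C:2](C(F)F)(C(F)F)[O:3][OH:1]`. Let us read the left side slowly. C2 is double-bonded to O3, O3 carries the positive formal charge, and O3 is bonded to the terminal O1, which carries the negative formal charge. In the second molecule, O6 bears H6, and two methylene groups separate O6 from the ester group.

The step drawn here, read from left to right, is an addition of the O-H bond of a single water or alcohol molecule across a carbonyl oxide, computed in the gas phase.

Partner A is `[O-:1][O+:3]=[C:2](C(F)F)C(F)F`, which bears O1, C2 and O3, and partner B is `COC(=O)CC[OH:6]`, which bears O6 and H6.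

Now we compare the two sides. On the right, C2 carries O6, O3 and both difluoromethyl groups, and O1 carries the former H6. So two bonds form and one breaks: C2-O6 forms, O1-H6 forms and O6-H6 breaks. C2-O3 drops to a single bond. That leaves us with several open questions. Which partner gives electrons as the two meet? How long are the three reacting bonds at the saddle point, and how far has each come? How high is the climb, and where does the step end?

We begin with the electrons and look at the frontier orbitals, where the gap from the HOMO of partner B to the LUMO of partner A at B3LYP-D3(BJ)/def2-SVP, 3.5 eV, is smaller than the gap from the HOMO of partner A to the LUMO of partner B at B3LYP-D3(BJ)/def2-SVP, 7.5 eV. Charges and bond orders need a convention: the charges are IAO charges and the bond orders are of Wiberg's kind, in the IAO basis, at B3LYP-D3(BJ)/def2-SVP. With that in hand, we follow the charge between the partners: partner B has given up 0.12 e of charge at the transition state, and partner A has taken up 0.12 e of charge at the transition state.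

Next we turn to the geometry of the saddle point, which has 2.02 Å for C2-O6 and 1.54 Å for O1-H6 and 1.04 Å for O6-H6 at the transition state. What about the two bonds to H6? O1-H6 and O6-H6 are about equally far along at the transition state. And where does this point lie between the two ends? The three forming and breaking bonds have made 24% of their change in bond order on average at the transition state, and the transition state is early. Does the path pass through any intermediate stage? Along the path the bonds change in one stage.

Now we can put energies on the board, and the level is ωB97M-V/def2-TZVP//B3LYP-D3(BJ)/def2-SVP in the gas phase, the energies are given in electronic energy and a barrier is counted from the complex of the two partners, unless something else is named. The calculation gives a barrier of 3.0 kcal/mol above the complex of the two partners, in electronic energy at ωB97M-V/def2-TZVP//B3LYP-D3(BJ)/def2-SVP in the gas phase. For the far side of the saddle point, our board carries a reaction energy of -46.2 kcal/mol between the minima at the two ends of the path, in electronic energy at ωB97M-V/def2-TZVP//B3LYP-D3(BJ)/def2-SVP in the gas phase.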